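At the reactant end of the path stand two separate molecules, `N#Cc1ccc([C:8]#[N+:6][CH2-:5])cc1` and `C[N:2]=[CH2:4]`; the product end holds `C[N:2]1[CH2:5][N:6]=[C:8](c2ccc(C#N)cc2)[CH2:4]1`.

As drawn, from left to right, this step is a 1,3-dipolar cycloaddition of a nitrile ylide to an imine.

In the nitrile ylide a benzene ring carries a cyano group and, at the para position, the carbon C8. C8 is triple-bonded to N6, which bears a formal positive charge, and N6 is bonded to the methylene carbon C5, which bears a formal negative charge. In the imine, N2 carries a methyl group and is double-bonded to the methylene carbon C4.

The product as drawn holds a five-membered ring beside the benzene ring. Its atoms run N2, C5, N6, C8, C4 and back to N2. Two bonds form, C8-C4 and C5-N2. C4-N2 drops to a single bond. C8 is double-bonded to N6 in the drawn product, and the formal charges on N6 and C5 are gone. C4 is bonded to C8 and N2 there, and C5 to N2 and N6. The cyano group and the methyl group stand unchanged at both ends.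

The path comes next, and with it the way its energies and bond orders are counted. Unless something else is named, an energy here is an electronic energy at B3LYP-D3(BJ)/def2-SVP in the gas phase and a barrier is counted from the complex of the two partners. Bond orders are Wiberg bond orders in the IAO basis.

Two pairs of atoms are the ones to watch: C8 with C4, and C5 with N2. What separates each pair near the start of the stretch in which the bonds change?

At 1% of the stretch of the path in which the bonds change, the electronic energy at B3LYP-D3(BJ)/def2-SVP in the gas phase is 5.4 kcal/mol above the complex of the two partners, with C8-C4 at 2.74 Å (bond order 0.07), C5-N2 at 2.92 Å (0.04).

How high does the path stand at the transition state, where the same four atoms C8, C4, C5 and N2 are the ones to watch?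

The calculation finds a barrier that comes to 9.7 kcal/mol in electronic energy above the complex of the two partners at B3LYP-D3(BJ)/def2-SVP in the gas phase. Beside it stands a barrier that comes to 10.6 kcal/mol in electronic energy above the complex of the two partners at ωB97M-V/def2-TZVP//B3LYP-D3(BJ)/def2-SVP in the gas phase.

Where on the path does that transition state lie?

The transition state is reached at 42% of the stretch of the path in which the bonds change.

How far have the bond changes come at that point?

Judged by how far the bond changes have come at the transition state, 25% on average (under 40% early, over 60% late), the transition state is early; the per cent of the stretch says where it lies on the way, which is another measure. Along the path the bonds change in one stage.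

Beyond the transition state, the atoms of C8-C4 and C5-N2 are the ones to read again. What distances and bond orders do these two bonds have at a point past the transition state?

At 73% of the stretch of the path in which the bonds change, the electronic energy at B3LYP-D3(BJ)/def2-SVP in the gas phase is 8.6 kcal/mol below the complex of the two partners, with C8-C4 at 2.03 Å (bond order 0.70), C5-N2 at 1.84 Å (0.74).

The point at 73% of that stretch is not the path's end: its energy stands 49.7 kcal/mol above the minimum at the product end of the path. The calculation gives a reaction energy of -58.3 kcal/mol in electronic energy between the minima at the two ends of the path at B3LYP-D3(BJ)/def2-SVP in the gas phase.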